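Where along its path does the saddle point of this step lie, and does it go with its class?

Begin at the reactant end of the path, where every bond is still as drawn in `CC1=C(c2cccc(F)c2)N(C)C(=O)C1=O`. The step as a whole, with its reacting atoms labelled, is `C[C:9]1=[C:3](c2cccc(F)c2)[N:7](C)[C:1](=[O:2])[C:5]1=O>>C[C:9](/[C:3](c1cccc(F)c1)=[N:7]/C)=[C:5]=O.[C-:1]#[O+:2]`. As drawn, from left to right, this step is a loss of carbon monoxide from a pyrrole-2,3-dione to an imidoylketene.

The reactant holds one five-membered ring of four carbons and one nitrogen. Going round it, C9 is double-bonded to C3, C3 is bonded to N7, N7 to C1, C1 to C5, and C5 is bonded back to C9. Now the groups on those atoms. C9 carries a methyl group. C3 carries a phenyl ring with a fluorine in the meta position. N7 carries a methyl group as well. C1 and C5 are two neighbouring carbonyl carbons: C1 bears its oxygen O2 and stands next to the nitrogen, and C5 bears an unlabelled oxygen and stands next to C9.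

C1 is held in the ring by two bonds, N7-C1 and C1-C5, and these are the two bonds that break. No new bond forms between atoms that start apart. With both of those bonds gone, C1 and O2 depart as carbon monoxide, `[C-:1]#[O+:2]`, drawn with a formal negative charge on C1 and a formal positive charge on O2, and C1-O2 ends as a triple bond.

What remains is the open chain `C/[N:7]=[C:3](/[C:9](C)=[C:5]=O)c1cccc(F)c1`. In it, N7-C3 rises to a double bond, C5-C9 rises to a double bond, and C9-C3 drops to a single bond. C5 now stands between C9 and its oxygen, with a double bond to each, and that is the ketene end of the chain. C9 keeps its methyl group and links the ketene carbon to C3. C3 keeps the fluorinated phenyl ring and is now the carbon of the imine, and N7 at the other end of that double bond keeps its methyl group.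

Counted from the minimum at the reactant end of the path, the energies are electronic, at B3LYP-D3(BJ)/def2-SVP in the gas phase; how far a bond has come is measured by the share made of its change in Wiberg bond order from end to end of the path. The step has a barrier of 50.3 kcal/mol and a reaction energy of +41.3 kcal/mol. At the saddle point N7-C1 measures 2.11 Å (bond order 0.31) and C1-C5 measures 2.29 Å (bond order 0.23). On the mean the two breaking bonds have come 74% of their way at the saddle point; the 49 steps of its class computed alike show a median of 75%, eight of ten between 71% and 78%: this step lies inside that span. Halved at the median of their reaction energies, +39.7 kcal/mol, these steps show a median of 73% at the saddle points of the less uphill half and of 75% in the other half: in this class the bonds have come less far at the saddle points of the less uphill steps; this step is of the more uphill half. Over 87 classes computed alike the classes' saddle points lie at a median of 27% in the most downhill third of the classes, by their median reaction energies (-107.9 kcal/mol to -31.5 kcal/mol), of 39% in the middle third and of 51% in the third at the uphill end (-9.5 kcal/mol to +39.7 kcal/mol); this step's class, at +39.7 kcal/mol, stands in the last third; for related steps textbooks know this direction, the more downhill the earlier the saddle point, as the Hammond postulate. In this step's class the bonds have come within 4 points of the class's median in eight of ten or more of the steps: so much to allow for on a next step of the class; less far the less uphill that next step is. On the same geometries the more reliable ωB97M-V/def2-TZVP gives this step a reaction energy of +32.1 kcal/mol. At ωB97M-V/def2-TZVP the median reaction energy for this step's class would be about +31 kcal/mol in place of +39.7 kcal/mol.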